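For the step `Clc1cccc([C:5]2=[CH:9][C@@H:8]3O[C@H:6]2[CH:4]=[CH:1]3)c1>>Clc1cccc(-[c:5]2[cH:9][cH:8]o[cH:6]2)c1.[CH:1]#[CH:4]`, which bonds are made and broken between the labelled atoms, and how high is its barrier?

As drawn, from left to right, this step is a retro-Diels-Alder loss of an alkyne from a 7-oxanorbornadiene to a furan.

C8-C1 and C6-C4 are the two bonds to be broken, and no bond forms between atoms that are unbonded in the reactant; every other change is a change of order in a bond already present. The reactant is bicyclic. C6 and C8 are its bridgehead carbons, each bearing one hydrogen, and three bridges join them: the oxygen atom, the pair C4 and C1, and the pair C5 and C9. C4 and C1 are joined by a double bond and bear one hydrogen each. C5 and C9 are also joined by a double bond; C9 bears one hydrogen, and C5 carries the one substituent of the molecule, a phenyl ring with chlorine in the meta position to the point of attachment. The oxygen bridge closes two five-membered rings, one through C5 and C9 and one through C4 and C1, and the six carbons of the two other bridges and the bridgeheads form a six-membered ring. With C8-C1 and C6-C4 broken, C1 and C4 leave as a two-carbon fragment, and C4-C1 rises to a triple bond: this is acetylene, with one hydrogen on each carbon. In the remaining ring, C8-C9 rises to a double bond, C5-C6 rises to a double bond, and C9-C5 drops to a single bond. The new furan ring consists of the oxygen, C6, C5, C9 and C8, and it bears the chlorophenyl group on C5 and one hydrogen on each of its other three carbons.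

Both barriers are electronic energies in the gas phase, counted from the reactant at its lowest located minimum, on geometries from B3LYP-D3(BJ)/def2-SVP.

Between B3LYP/def2-SVP and B3LYP-D3(BJ)/def2-SVP this step's barrier moves by -0.2 kcal/mol: from 37.2 kcal/mol to 37.0 kcal/mol.

Among the 153 steps of its class computed alike the median move is -0.1 kcal/mol; between -0.5 kcal/mol and +0.7 kcal/mol lie eight of ten: this step lies inside that span.

The class's median move, -0.1 kcal/mol, is small: what counts on a next step of this class computed alike is the allowance: the barrier at B3LYP/def2-SVP with the median added came within 0.8 kcal/mol of the barrier at B3LYP-D3(BJ)/def2-SVP in eight of ten or more of these steps.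

For this step too the sum came within the allowance: 37.1 kcal/mol, 0.1 kcal/mol from its barrier at B3LYP-D3(BJ)/def2-SVP.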